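`CO[C:1]1=[C:5](Br)[C@@H:2]2CC[C@H:3]1[C:6]2=[O:7]`

The carbonyl carbon C6 stands as a one-atom bridge between the two ring-junction carbons C2 and C3. Next to C3 sits C1, which carries the methoxy group. Next to C2 sits C5, which carries the bromine, and C1 and C5 share the double bond. A chain of two methylene groups also links C2 and C3. The step in full is `CO[C:1]1=[C:5](Br)[C@@H:2]2CC[C@H:3]1[C:6]2=[O:7]>>CO[C:1]1=[CH:3]CC[CH:2]=[C:5]1Br.[C-:6]#[O+:7]`.

As drawn, from left to right, this step is a cheletropic loss of carbon monoxide from a cyclic ketone to a diene.

C2-C6 and C3-C6 break, so C6 leaves with O7 as carbon monoxide. C2-C5 and C1-C3 rise to double bonds, and C5-C1 drops to a single bond. The six-membered ring of `COC1=CCCC=C1Br` stays behind.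

The forecaster reasoned that the bridged bicyclic core should be the main thing making this step easy. It expected the departure of so stable a molecule as carbon monoxide to help as well. The forecaster reasoned that the methoxy group on C1 and the bromine on C5 should lower the barrier a little. It thought that two carbon-carbon bonds lengthening together should still cost energy. For the overall step, the forecaster reasoned that release of the bridge, the conjugated diene and the very strong carbon-oxygen triple bond should outweigh the two lost carbon-carbon bonds, so the step should run downhill.

Now the energies. Barriers are counted from the reactant at its lowest located minimum; unless something else is named they are given in electronic energy, in the gas phase, at ωB97M-V/def2-TZVP//B3LYP-D3(BJ)/def2-SVP. For this bridge, the calculation gives a barrier of 37.7 kcal/mol in electronic energy above the reactant at its lowest located minimum at ωB97M-V/def2-TZVP//B3LYP-D3(BJ)/def2-SVP in the gas phase. The blind forecast of 31.0 kcal/mol for the barrier in electronic energy above the reactant at its lowest located minimum at ωB97M-V/def2-TZVP//B3LYP-D3(BJ)/def2-SVP in the gas phase lies 6.7 kcal/mol under the calculated value.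

The path itself begins at a minimum of its own. The same saddle point carries a barrier of 36.9 kcal/mol in electronic energy above the minimum at the reactant end of the path at ωB97M-V/def2-TZVP//B3LYP-D3(BJ)/def2-SVP in the gas phase.

Next comes the choice of method. Keeping the structures of the saddle point and of the minima on both sides as B3LYP-D3(BJ)/def2-SVP gave them, the barrier in electronic energy above the reactant at its lowest located minimum in the gas phase is 34.9 kcal/mol at B3LYP-D3(BJ)/def2-SVP, 33.1 kcal/mol at B3LYP/6-31G(d), 38.5 kcal/mol at PBE0-D3(BJ)/def2-TZVP, 42.7 kcal/mol at ωB97X-D/def2-SVP and 37.7 kcal/mol at ωB97M-V/def2-TZVP. Set against the method that supplied the structures, in electronic energy in the gas phase, the change from B3LYP-D3(BJ)/def2-SVP to B3LYP/6-31G(d)//B3LYP-D3(BJ)/def2-SVP lowers the barrier, counted from the reactant at its lowest located minimum, by 1.8 kcal/mol. Two changes go the other way. In electronic energy in the gas phase, the change from B3LYP-D3(BJ)/def2-SVP to PBE0-D3(BJ)/def2-TZVP//B3LYP-D3(BJ)/def2-SVP raises the barrier, counted from the reactant at its lowest located minimum, by 3.6 kcal/mol. Likewise, in electronic energy in the gas phase, the change from B3LYP-D3(BJ)/def2-SVP to ωB97X-D/def2-SVP//B3LYP-D3(BJ)/def2-SVP raises the barrier, counted from the reactant at its lowest located minimum, by 7.8 kcal/mol.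

Two solvents, each with two continuum models, come last. Going from the gas phase to a conductor-like polarizable continuum model of acetonitrile at B3LYP-D3(BJ)/def2-SVP, in electronic energy, moves the barrier, counted from the reactant at its lowest located minimum, by 0.2 kcal/mol, which counts as about the same. With the second model of that solvent, going from the gas phase to the SMD (solvation model based on density) continuum model of acetonitrile at B3LYP-D3(BJ)/def2-SVP, in electronic energy, raises the barrier, counted from the reactant at its lowest located minimum, by 1.2 kcal/mol. For the other solvent, going from the gas phase to a conductor-like polarizable continuum model of toluene at B3LYP-D3(BJ)/def2-SVP, in electronic energy, moves the barrier, counted from the reactant at its lowest located minimum, by 0.2 kcal/mol, which counts as about the same. Its second model completes the set: going from the gas phase to the SMD (solvation model based on density) continuum model of toluene at B3LYP-D3(BJ)/def2-SVP, in electronic energy, raises the barrier, counted from the reactant at its lowest located minimum, by 1.4 kcal/mol.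

That leaves where the step leads. The path ends with a reaction energy in electronic energy between the minima at the two ends of the path at ωB97M-V/def2-TZVP//B3LYP-D3(BJ)/def2-SVP in the gas phase that comes to 2.7 kcal/mol. The structures' own method has a reaction energy in electronic energy between the minima at the two ends of the path at B3LYP-D3(BJ)/def2-SVP in the gas phase that comes to 5.0 kcal/mol. The free products show a reaction energy in electronic energy between the separate, relaxed molecules of the two sides at ωB97M-V/def2-TZVP//B3LYP-D3(BJ)/def2-SVP in the gas phase that comes to 6.0 kcal/mol. The blind forecast of -14.0 kcal/mol for the reaction energy in electronic energy between the separate, relaxed molecules of the two sides at ωB97M-V/def2-TZVP//B3LYP-D3(BJ)/def2-SVP in the gas phase lies 20.0 kcal/mol under the calculated value.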